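A: Start with the drawing, taking the trimethylsilyl member: `C[Si](C)(C)[C-:4]([CH:1]=[CH2:9])[N+:2](C)=[CH2:8]>>C[Si](C)(C)[C:4]1=[CH:1][CH2:9][CH2:8][N:2]1C`. C4 carries the formal negative charge and the trimethylsilyl group. N2 carries the formal positive charge and a methyl group. C4 is bonded to both N2 and C1.

B: And the partner reaction?

A: Here `[CH2:9]=[CH:1][C-:4](C1CC1)[N+:2](=[CH2:8])C` goes to `C[N:2]1[CH2:8][CH2:9][CH:1]=[C:4]1C1CC1`. The cyclopropyl group stands on C4 where the trimethylsilyl group stood, and every other atom is the same.

B: Which bonds change as drawn?

A: C8-C9 forms, joining the two methylene ends. N2-C8 drops to a single bond, C1-C9 drops to a single bond, and C4-C1 rises to a double bond. The product holds a five-membered ring.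

B: Where does the varied group sit relative to all that?

A: On C4 itself, an atom of the bond that rises to a double bond. C4 is also next to N2 and C1, and those two atoms are bonded to C8 and C9, the ends of the new bond.

B: Then the open questions are these. What does swapping the group on C4 do to the barrier? What do the two transition states look like? Where does each step end?

A: Energies come in with the barrier. Unless something else is named, an energy here is an electronic energy at ωB97M-V/def2-TZVP on geometries from B3LYP-D3(BJ)/def2-SVP in the gas phase, and a barrier is counted from the reactant at its lowest located minimum. From the trimethylsilyl member to the cyclopropyl member the barrier in electronic energy above the reactant at its lowest located minimum at ωB97M-V/def2-TZVP//B3LYP-D3(BJ)/def2-SVP in the gas phase goes up by 3.0 kcal/mol, from 8.5 kcal/mol to 11.5 kcal/mol.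

B: Now the transition states. Which bond do we look at in each member?

A: The new one, C8-C9, whose two ends are each one atom removed from C4. Bond orders are Wiberg bond orders in the IAO basis, at B3LYP-D3(BJ)/def2-SVP.

B: How long is C8-C9 at each saddle point, and how far has it come?

A: In the calculation, the two members are about the same in the C8-C9 distance and the share of its change in bond order that C8-C9 has made, all at the transition state.

B: And where on the path do these saddle points lie?

A: On that point, the transition state is early in both members.

B: Where does each step end, once the ring is closed?

A: For the two closed rings, the reaction energy in electronic energy between the separate, relaxed molecules of the two sides at ωB97M-V/def2-TZVP//B3LYP-D3(BJ)/def2-SVP in the gas phase for the cyclopropyl member, -46.1 kcal/mol, is higher than that for the trimethylsilyl member, -47.3 kcal/mol.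

B: And the two barriers from the geometry calculation itself?

A: There, the barrier in electronic energy above the reactant at its lowest located minimum at B3LYP-D3(BJ)/def2-SVP in the gas phase for the cyclopropyl member, 12.7 kcal/mol, is higher than that for the trimethylsilyl member, 9.2 kcal/mol.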